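The reaction as drawn is `CCC1(CC)CC[C:1](=[O+:2][O-:3])[CH2:5]C1>>CCC1(CC)CC[C:1]([O:2][OH:3])=[CH:5]C1`. The ring is six-membered, and one ring carbon bears two ethyl groups. C1 stands opposite that carbon; it has a double bond to O2, and O2 is bonded to O3, the end oxygen. Next to C1 lies C5, a ring methylene carbon bearing H5 and a second hydrogen.

The step drawn here, read from left to right, is a 1,4-shift of a hydrogen from the syn alkyl group of a carbonyl oxide to its end oxygen.

Which bonds have to change? H5-O3 forms and H5-C5 breaks. In the drawing, C5-C1 rises to a double bond and C1-O2 drops to a single bond, while O3 stays on O2.

How far apart are the atoms that trade the hydrogen? The bond that has to break starts out with H5-C5 measuring 1.10 Å at the reactant end of the path, and the new bond ends up with H5-O3 measuring 0.97 Å at the product end of the path. The saddle point, with a single imaginary frequency of 1551i cm-1, has lengths of 1.37 Å for H5-O3 and 1.34 Å for H5-C5 at the transition state.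

How far has each bond come at that point? Throughout, charges are IAO charges and bond orders are Wiberg bond orders in the IAO basis, at B3LYP-D3(BJ)/def2-SVP. In the calculation, H5-O3 stands at 40% of its change in bond order at the transition state, and H5-C5 stands at 44% of its change in bond order. H5-C5 and H5-O3 are about equally far along at the transition state. The optimised saddle point has a synchronicity of 0.95 at the transition state.

What of the two bonds in the carbon frame and its oxygen? The same structure has a C5-C1 bond order of 1.31 at the transition state and a C1-O2 bond order of 1.32.

Where between reactant and product does this structure lie? The transition state is central, and the path runs in one stage.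

What happens to the charges on the three atoms involved in the transfer? The moving hydrogen appears as H5 with a charge of 0.18 e at the reactant end of the path and H5 with a charge of 0.24 e at the transition state. The oxygen receiving it appears as O3 with a charge of -0.47 e at the reactant end of the path and O3 with a charge of -0.40 e at the transition state. The carbon giving it up appears as C5 with a charge of -0.28 e at the reactant end of the path and C5 with a charge of -0.34 e at the transition state.

How high is the step? For the energies, unless something else is named, barriers are counted from the minimum at the reactant end of the path and given in electronic energy, in the gas phase, at ωB97M-V/def2-TZVP//B3LYP-D3(BJ)/def2-SVP. The calculation arrives at a barrier of 14.9 kcal/mol at ωB97M-V/def2-TZVP//B3LYP-D3(BJ)/def2-SVP in the gas phase, in electronic energy, above the minimum at the reactant end of the path.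

Where does the step end, with the hydroperoxide group on the new ring double bond? The computed path closes with a -20.7 kcal/mol reaction energy at ωB97M-V/def2-TZVP//B3LYP-D3(BJ)/def2-SVP in the gas phase, in electronic energy, between the minima at the two ends of the path.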